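A: The forecaster had the structures, the bonds that change, the level and the medium. It had no number of the calculation. The reaction as drawn is `CCC[NH2+:7][C@@](CC1=C(C)/C(=C/c2ccc(S(=O)(=O)O)o2)c2ccc(F)cc21)(OCC(F)(F)F)[O-:6].c1cc[nH:1][c:3](=[O:9])c1>>CCC[NH:7][C@@](CC1=C(C)/C(=C/c2ccc(S(=O)(=O)O)o2)c2ccc(F)cc21)(OCC(F)(F)F)[OH:6].c1cc[n:1][c:3]([OH:9])c1`.

B: What can anyone read off that drawing?

A: In the substrate, N7 bears a positive charge and O6 a negative one, and both are joined to the same carbon. N7 carries H7. In the pyridone, N1 carries H1 and C3 bears O9 as a carbonyl oxygen. In the products, the former H1 sits on O6 and the former H7 sits on O9. Two bonds form, O6-H1 and H7-O9, and two break, N7-H7 and N1-H1.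

As drawn, the step is a proton relay through 2-pyridone that turns a zwitterionic tetrahedral adduct into the neutral form.

B: What did the forecaster make of the height of the barrier?

A: The forecaster argued that separated charges on nearby atoms would be very costly in the gas phase. It reasoned that weak contacts from the pyridone would hold both protons ready for transfer. The forecaster pictured the barrier as the motion of the protons over a shallow ridge.

B: And what did it think about the two bonds that break?

A: The forecaster judged the alkoxide oxygen O6 to be by far the strongest base present. It reasoned that O6 would pull H1 first, since N1-H1 would be stretched by its weak contact with O6. The forecaster reasoned that negative charge would then build on O9, and that this charge would draw H7 from N7. It assumed that the neutral carbonyl oxygen would be a weak base until the first transfer had advanced. At the transition state N1-H1 should be clearly lengthened, and N7-H7 should be only modestly stretched.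

B: Which results speak to that?

A: Both geometries and energies were produced by a neural network potential named OrbMol v2. Barriers start from the starting minimum, as gas-phase electronic energy; in that minimum the molecules form one complex. The barrier is counted from one conformer and arrangement of the partners, and a lower one may exist.

B: How high is the barrier?

A: The calculation finds a barrier of 4.0 kcal/mol. The blind forecast of 3.0 kcal/mol for the barrier came out 1.0 kcal/mol too low.

B: What about the reaction energy?

A: The step comes with a -2.6 kcal/mol reaction energy, from one end of the path to the other, the products staying together as one complex.

B: Then the geometry. What do the two forming bonds look like?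

A: The computed saddle point shows O6-H1 measuring 1.15 Å in the transition structure and H7-O9 at 1.47 Å at the transition state. Beside these stand O6-H1 at 0.99 Å at the path's product end and H7-O9 at 1.00 Å at the product end of the path.

B: And their bond orders?

A: Wiberg bond orders were computed with GFN2-xTB. The two forming bonds carry a bond order of 0.51 for O6-H1 at the saddle point and a bond order of 0.21 for H7-O9. The two breaking bonds carry a bond order of 0.68 for N7-H7 and a bond order of 0.35 for N1-H1. The carbon-oxygen bond of the pyridone comes in with a bond order of 1.37 for O9-C3.

B: How far has N7-H7 stretched?

A: The optimised reactant structure has an N7-H7 distance of 1.04 Å at the path's start. Next comes N7-H7 at 1.11 Å at the saddle. The forecast of 1.12 Å for N7-H7 turned out 0.01 Å too long.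

B: And N1-H1?

A: Its computed length opens with N1-H1 measuring 1.06 Å at the reactant end. The saddle point has N1-H1 at 1.36 Å at the saddle. The guess of 1.25 Å for N1-H1 ended up 0.11 Å too short. The potential approximates ωB97M-V/def2-TZVPD. The energy of the saddle point was lowered by three tenths of a kcal/mol, to match DFT on steps of this kind. The electronic energies contain no zero-point energy, and a hydrogen moves in this step.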